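We begin with what stays the same on both sides: the urea bridging its aryl rings, the prenyl ether on the far ring, and the ring of the carbene. We write the step on the board: `[Pd:4]([CH2:1][CH2:3]c1ccccc1NC(Nc1cccc(OCC=C(C)C)c1)=O)([Cl:6])<-[C:5]1N(C(C)C)C=CN1C(C)C>>[PdH:4]<-1(<-[CH2:1]=[CH:3]1c1c(NC(=O)Nc2cc(OCC=C(C)C)ccc2)cccc1)([Cl:6])<-[C:5]1N(C(C)C)C=CN1C(C)C`. The step is the loss of a beta hydrogen from a palladium alkyl to the metal. An arrow in the drawing marks a ligand atom that lends electrons to the metal, and arrows from neighbouring carbons stand for one side-on hold. Behind both energies and geometries stands OrbMol v2 (a neural network potential). At the start Pd4 holds a diisopropyl imidazolylidene carbene and chloride. By the drawing, Pd4-H3 forms, and C3-H3 breaks; C3 joins Pd4 as part of the bound alkene. At the start H3 and C3 are held by Pd4 in an agostic contact, which the drawing leaves out. On Pd4, C1 lies opposite C5 at the start and the former H3 opposite Cl6 at the end; rearranged forms were not computed. Next on the board stands the forecaster's reasoning.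

Given the kind of step, the drawing and a short note on the start, and no number, the forecaster reasoned that the vacant site was already in place, with H3 and C3 touching Pd4, no ligand needing to leave and no rotation needed, so only a short slide of H3 from C3 onto the metal remained and the barrier had to be small. It took the carbene opposite C1 for a powerful donor that weakened the Pd4-C1 bond, and it placed H3 roughly opposite the chloride, the best seat for a hydride, with the alkene staying opposite the carbene. It judged that the aryl group on C3 helped by making C3-H3 benzylic and weaker and by letting the new double bond conjugate with the ring, though ortho twisting limited that. It treated the urea arm as a possible weak contact to chloride and the distant prenyl ether as a spectator. Weighing the strong new Pd4-H3 bond and the hold on the alkene against the lost carbon-hydrogen bond and alkyl bond, with the start already stabilised by its agostic contact, it looked for a step near thermoneutral or slightly uphill, with a low reverse barrier. A slightly uphill step pointed it to a fairly late saddle point, with Pd4-H3 almost fully formed and C3-H3 substantially stretched.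

Now the calculation has its turn. OrbMol v2 imitates ωB97M-V/def2-TZVPD; a small network trained at that level on similar steps corrected the electronic energies. What does the slide of H3 from C3 to Pd4 cost us? Counting starts at the starting form, with gas-phase electronic energy, except where stated. We land on a saddle point 2.6 kcal/mol above the start in electronic energy. The barrier belongs to one initial conformer. For the barrier in electronic energy the guess stood at 5.0 kcal/mol, 2.4 kcal/mol too high. The table gives 1.7 kcal/mol as the free energy of activation at 298 K and one atmosphere (low modes treated after Grimme). The second minimum sits 4.1 kcal/mol below the first in electronic energy. On end minus start in electronic energy the forecaster offered 2.5 kcal/mol, which is 6.6 kcal/mol too high. In free energy at 298 K, the end minus the start is -4.9 kcal/mol. The thermal terms were taken from the uncorrected potential. One barrier of the step, forward or back, is near the error of the method. Zero-point energy is not part of the electronic energies, while a hydrogen moves in this step.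

Now we follow the atoms around Pd4, starting with the hydrogen in flight. Pd4-H3 is 1.56 Å at the transition state and 1.52 Å at the end; the forecast of 1.59 Å for Pd4-H3 at the saddle point lay 0.03 Å too long. C3-H3 is 1.23 Å at the start and 1.61 Å at the saddle; on C3-H3 at the transition state the forecaster named 1.52 Å, which is 0.09 Å too short. Pd4-C3 is 2.26 Å at the start and 2.23 Å in the transition state. Pd4-C1 passes from 2.01 Å through 2.10 Å at the transition state to 2.26 Å. C1-C3 measures 1.41 Å in the transition state, against 1.48 Å at the start and 1.36 Å at the end. Pd4-Cl6 is 2.39 Å in the transition state, against 2.33 Å at the start and 2.45 Å at the end. At the transition state Pd4-C5 reads 2.07 Å; it is 2.11 Å at the start and 2.02 Å at the end. Just this step of the cycle was computed.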